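In `CC(=O)O/[CH:6]=[CH:1]/[C:5](C)=[CH2:3].C/[CH:2]=[CH:8]\C=O>>CC(=O)O[C@@H:6]1[CH:1]=[C:5](C)[CH2:3][C@H:2](C)[C@@H:8]1C=O`, the acetoxy group sits on C6, a methyl sits on C5, and C3 is the bare methylene end. On the other partner, a methyl sits on C2 and the formyl group on C8. As drawn, from left to right, this step is a Diels-Alder reaction. C3-C2 and C6-C8 are the two bonds that form. C1-C6, C3-C5 and C2-C8 each drop to a single bond, and C5-C1 rises to a double bond. The product ring has six atoms. The path in question is endo, with formyl as the reference group, and s-cis.

What would one guess from the drawing alone? The forecaster reasoned that the acetoxy group and the methyl would enrich the diene. It also reasoned that the formyl group would make the other partner a good acceptor. That pairing should ease the barrier. The methyl on C2 should cost some reactivity, and the forecaster judged the acetoxy group a weak donor. For the energy of the whole step, the forecaster reasoned that trading two pi bonds for two sigma bonds would release a lot. The lost conjugation in both partners should give some of that back, and the forecaster expected the new neighbouring substituents on the ring to do the same.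

From here on, here the level is ωB97M-V/def2-TZVP//B3LYP-D3(BJ)/def2-SVP in the gas phase, energies are told in electronic energy and a barrier is measured from the separated molecules, save where something else is named. The calculation gives a barrier that comes to 16.3 kcal/mol in electronic energy above the separated molecules at ωB97M-V/def2-TZVP//B3LYP-D3(BJ)/def2-SVP in the gas phase. Concerning the height of that climb, the blind forecast of 18.0 kcal/mol for the barrier in electronic energy above the separated molecules at ωB97M-V/def2-TZVP//B3LYP-D3(BJ)/def2-SVP in the gas phase turned out 1.7 kcal/mol too high, which counts as a hit.

Now the other kinds of energy for the same saddle point. Zero-point energy is the vibrational energy a molecule keeps even in its lowest vibrational state. With that term included, the saddle point sits at a barrier that comes to 17.8 kcal/mol in electronic energy with zero-point energy above the separated molecules at ωB97M-V/def2-TZVP//B3LYP-D3(BJ)/def2-SVP in the gas phase. Enthalpy comes next, with a barrier that comes to 17.2 kcal/mol in enthalpy above the separated molecules at ωB97M-V/def2-TZVP//B3LYP-D3(BJ)/def2-SVP in the gas phase. Passing to free energy, the count shows a barrier that comes to 30.8 kcal/mol in free energy (harmonic, 1 atm) above the separated molecules at ωB97M-V/def2-TZVP//B3LYP-D3(BJ)/def2-SVP in the gas phase. The treatment of the low modes gives a barrier that comes to 31.8 kcal/mol in free energy (low modes after Grimme, 1 atm) above the separated molecules at ωB97M-V/def2-TZVP//B3LYP-D3(BJ)/def2-SVP in the gas phase. Changing the standard state leaves a barrier that comes to 28.9 kcal/mol in free energy (harmonic, 1 M) above the separated molecules at ωB97M-V/def2-TZVP//B3LYP-D3(BJ)/def2-SVP in the gas phase. The same change with the Grimme treatment leaves a barrier that comes to 29.9 kcal/mol in free energy (low modes after Grimme, 1 M) above the separated molecules at ωB97M-V/def2-TZVP//B3LYP-D3(BJ)/def2-SVP in the gas phase.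

Next question: where does the count start? All of the above starts from the separated molecules. The complex is the other start, and from there the calculation has a barrier that comes to 19.8 kcal/mol in electronic energy above the complex of the two partners at ωB97M-V/def2-TZVP//B3LYP-D3(BJ)/def2-SVP in the gas phase. On that zero, enthalpy shows a barrier that comes to 19.4 kcal/mol in enthalpy above the complex of the two partners at ωB97M-V/def2-TZVP//B3LYP-D3(BJ)/def2-SVP in the gas phase. Free energy on that zero shows a barrier that comes to 23.7 kcal/mol in free energy (harmonic, 1 atm) above the complex of the two partners at ωB97M-V/def2-TZVP//B3LYP-D3(BJ)/def2-SVP in the gas phase. With the low modes treated, the same zero has a barrier that comes to 22.7 kcal/mol in free energy (low modes after Grimme, 1 atm) above the complex of the two partners at ωB97M-V/def2-TZVP//B3LYP-D3(BJ)/def2-SVP in the gas phase. Counted from the complex of the two partners the barrier in electronic energy at B3LYP-D3(BJ)/def2-SVP in the gas phase is 4.9 kcal/mol higher than counted from the separated molecules. The depth of the complex is no sharp number here: in a double-zeta basis close partners borrow each other's basis functions, and that lowers both the complex and the transition state by a few kcal/mol against the separated molecules.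

Where does the step lead? The path ends with a reaction energy that comes to -42.2 kcal/mol in electronic energy between the minima at the two ends of the path at ωB97M-V/def2-TZVP//B3LYP-D3(BJ)/def2-SVP in the gas phase. The geometry method gives a reaction energy that comes to -37.3 kcal/mol in electronic energy between the minima at the two ends of the path at B3LYP-D3(BJ)/def2-SVP in the gas phase. The two sides show a reaction energy that comes to -45.6 kcal/mol in electronic energy between the separate, relaxed molecules of the two sides at ωB97M-V/def2-TZVP//B3LYP-D3(BJ)/def2-SVP in the gas phase. The blind forecast of -36.0 kcal/mol for the reaction energy in electronic energy between the separate, relaxed molecules of the two sides at ωB97M-V/def2-TZVP//B3LYP-D3(BJ)/def2-SVP in the gas phase turned out 9.6 kcal/mol too high.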